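Faced with the two structures, the forecaster thought of the methoxy group on one ketene and the chlorine on the other. What exactly is drawn has to be settled before that thought can be weighed. The step as drawn is `CC(Cl)=[C:7]=[O:9].CO[C:5](C)=[C:6]=O>>CO[C@@:5]1(C)/[C:7](=C(/C)Cl)[O:9][C:6]1=O`. As drawn, from left to right, this step is a [2+2] cycloaddition of two ketenes to a 4-alkylidene beta-lactone (the diketene type). Partner A is `CC(Cl)=[C:7]=[O:9]`, which bears C7 and O9, and partner B is `CO[C:5](C)=[C:6]=O`, which bears C5 and C6.

What do the labels say? C5 is the terminal ketene carbon of partner B and carries the methoxy group and a methyl group, and C6 is its central carbon. C7 is the central carbon of partner A and carries O9, and the neighbouring carbon carries the chlorine and a methyl group. Two bonds form, C5-C7 and C6-O9, and they close a four-membered ring of C5, C7, O9 and C6. In the drawn product C5-C6 drops to a single bond and C7-O9 drops to a single bond, while C7 keeps a double bond to the carbon bearing the chlorine.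

What can be argued from this alone? The forecaster reasoned that the methoxy oxygen would push electron density onto C5, which is probably mistaken: methoxy donates towards the far carbon, C6, and C5 is nucleophilic through the ketene's own polarisation. It reasoned that C7 should be the electrophilic site of its molecule and that the chlorine would make C7 more electron poor. The forecaster expected C5-C7 to be the leading bond at the transition state, and it expected C6-O9 to lag and stay long. The forecaster argued that pairing such partners would ease a polar approach. It expected a real climb all the same, since both cumulated systems would have to bend and lose their linearity. The forecaster judged that the transition state would be central between reactants and product.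

How high is the climb, then? An energy needs its terms stated: unless something else is named, an energy here is an electronic energy at ωB97M-V/def2-TZVP on geometries from B3LYP-D3(BJ)/def2-SVP in the gas phase, and a barrier is counted from the separated molecules. The calculation puts the step at an 11.1 kcal/mol barrier in electronic energy above the separated molecules at ωB97M-V/def2-TZVP//B3LYP-D3(BJ)/def2-SVP in the gas phase. The blind forecast of 23.0 kcal/mol for the barrier in electronic energy above the separated molecules at ωB97M-V/def2-TZVP//B3LYP-D3(BJ)/def2-SVP in the gas phase was 11.9 kcal/mol too high. Across the whole step comes a reaction energy of -49.1 kcal/mol in electronic energy between the separate, relaxed molecules of the two sides at ωB97M-V/def2-TZVP//B3LYP-D3(BJ)/def2-SVP in the gas phase.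

Is the structure at the top a genuine saddle point? It carries a single imaginary frequency of 301i cm-1, and the path runs in one stage.

What separates the atoms of the new bonds there? The optimised geometry has C5-C7 measuring 2.10 Å at the transition state. The forecast of 2.10 Å for C5-C7 was exactly right, which counts as a hit. The other new bond appears as C6-O9 measuring 2.37 Å. The forecast of 2.45 Å for C6-O9 was 0.08 Å too long, which counts as a hit. Those distances need a yardstick, and the finished ring supplies one, with C5-C7 measuring 1.53 Å at the product end of the path and C6-O9 measuring 1.40 Å.

Which way has charge travelled by this point? Charges and bond orders need their terms too: charges are IAO charges and bond orders are Wiberg bond orders in the IAO basis, at B3LYP-D3(BJ)/def2-SVP. Partner B has given up 0.33 e of charge at the transition state, and partner A has taken up 0.33 e of charge at the transition state. Among the frontier orbitals, the gap from the HOMO of partner A to the LUMO of partner B at B3LYP-D3(BJ)/def2-SVP, 4.8 eV, is larger than the gap from the HOMO of partner B to the LUMO of partner A at B3LYP-D3(BJ)/def2-SVP, 3.5 eV.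

How far have the bonds themselves come? The new bonds show C5-C7 with a bond order of 0.33 at the transition state and C6-O9 with a bond order of 0.11. The bonds drawn double in the reactants show C5-C6 with a bond order of 1.28 and C7-O9 with a bond order of 1.67. C5-C7 stands at 35% of its change in bond order, and C6-O9 stands at 11% of its change in bond order. On average the two forming bonds stand at 23% of their change in bond order.

Where, then, does the saddle point stand between the two ends? The blind forecast that the transition state would be central does not hold: the saddle point is early.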